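Start with what is drawn. The reactant `C[c:6]1[c:4](N)[n:3][nH][cH:5]1` is a five-membered ring with two neighbouring nitrogens. C6 carries a methyl group, C4 carries an amino group, and C5 carries only a hydrogen. N3 is the ring nitrogen with nothing attached to it; its neighbour in the ring is the nitrogen that bears a hydrogen, and that nitrogen is in turn bonded to C5. So C5 and N3 are both joined to this same nitrogen while having no bond to each other.

The product `C[C:6]1=[C:4](N)[N:3]2N[C@@H:5]21` has that missing link. C5-N3 forms across the ring, and the result is a bicycle: a three-membered ring made of C5, N3 and the nitrogen between them, sharing the C5-N3 edge with a four-membered ring made of N3, C4, C6 and C5. The methyl and amino groups stay where they were, now on the two ends of a double bond drawn between C4 and C6. C5 becomes a carbon with four single bonds and a defined configuration. The reacting atoms C5 and N3 at the transition state form a ring of three atoms with the bridging nitrogen.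

That leaves several questions for the calculation. How many stages does the path have? Where on it does the transition state lie? What is the length of C5-N3 there? How high is the barrier, and what is the energy near the product end?

Two conventions are needed for what follows: bond orders are Wiberg bond orders in the IAO basis and charges are IAO charges; and energies are given in electronic energy at B3LYP-D3(BJ)/def2-SVP in the gas phase, unless something else is named, and a barrier is counted from the minimum at the reactant end of the path.

On the number of stages, the calculation finds that the path has a single stage. As for the position of the top, the transition state comes at 22% of the stretch of the path in which the bonds change.

The thing to look at in the molecule at that place is the gap between C5 and N3, the one contact that has to become a bond. The calculation finds that at 22% of the stretch of the path in which the bonds change the electronic energy at B3LYP-D3(BJ)/def2-SVP in the gas phase is 104.7 kcal/mol above the minimum at the reactant end of the path, with C5-N3 at 1.88 Å (bond order 0.49).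

The height of the climb is the figure a synthetic chemist asks for next. The calculation gives a barrier of 104.7 kcal/mol in electronic energy above the minimum at the reactant end of the path at B3LYP-D3(BJ)/def2-SVP in the gas phase. With the energy taken again on the same geometries, it gives a barrier of 101.1 kcal/mol in electronic energy above the minimum at the reactant end of the path at ωB97M-V/def2-TZVP//B3LYP-D3(BJ)/def2-SVP in the gas phase.

What remains is the product side of the path. The same two things are worth watching there: the new ring bond and the energy of the bicycle as it closes. Close to the product end, the calculation finds that at 81% of the stretch of the path in which the bonds change the electronic energy at B3LYP-D3(BJ)/def2-SVP in the gas phase is 90.8 kcal/mol above the minimum at the reactant end of the path, with C5-N3 at 1.62 Å (bond order 0.87).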